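On seeing the two molecules, the forecaster thought of a coupling that expels dihydrogen through a closed loop of reacting atoms. The structures themselves say what has to happen. Partner A is `C[CH:9]=O`, which bears H9 and C9, and partner B is `[CH:4]#[C:8][CH2:7]C`, which bears C7, C4, H7 and C8. The whole change is written `C[CH:9]=O.C[CH2:7][C:8]#[CH:4]>>C[C:9](=O)[CH:4]=[C:8]=[CH:7]C.[H][H]`. The aldehyde carbon gives up its hydrogen and the carbon next to the triple bond gives up one of its own. The new carbon-carbon bond joins the carbonyl carbon to the terminal carbon of the alkyne. The products are `CC=C=CC(C)=O` and `[H][H]`.

How high should the climb be? The forecaster reasoned that the step had no polar driving force to speak of. It reasoned that the aldehyde hydrogen would not be acidic, and that the other hydrogen would be only weakly activated. The two hydrogens would have to come close while both of their old bonds were still largely intact. The forecaster also expected a cost for bending the alkyne toward the allene shape. From these demands it expected a very demanding climb from the complex.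

Where on the path should the saddle point lie? The forecaster judged the balance of bonds to be roughly even, with two bonds to hydrogen traded for one bond between hydrogens and one between carbons. It thought that the change from alkyne to allene would cost or give next to nothing, and that the new conjugation with the carbonyl group would give a small gain. A step so evenly balanced should have its transition state near the midpoint of the path.

What of the lengths? The forecaster expected the new carbon-carbon bond to be still long at the saddle point, because it thought that carbon-carbon bonding would trail the motion of the hydrogens in a cyclic transfer of this kind. The aldehyde bond to hydrogen should be clearly stretched, with the hydrogen still close to its carbon.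

Now the geometry of the optimised saddle point. The reacting atoms C9, H9, H7, C7, C8 and C4 form a ring of six atoms there. For the new carbon-carbon contact the calculation finds C4-C9 measuring 1.81 Å at the transition state, against C4-C9 measuring 1.50 Å at the product end of the path. On this distance, the blind forecast of 2.15 Å for C4-C9 at the transition state is 0.34 Å longer than the calculated value.

The aldehyde bond to hydrogen comes next. It starts with C9-H9 measuring 1.12 Å at the reactant end of the path, and the saddle point has C9-H9 measuring 1.39 Å at the transition state. The forecast of 1.45 Å for C9-H9 is 0.06 Å longer than the calculated value and counts as a hit.

The other two bonds of the ring complete the geometry. The computed structure shows C7-H7 measuring 1.46 Å and H7-H9 measuring 1.02 Å. Between the two bonds that break, C9-H9 at the transition state, 1.39 Å, is shorter than C7-H7, 1.46 Å.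

How high is the barrier? A convention comes in here: unless something else is named, an energy here is an electronic energy at B3LYP-D3(BJ)/def2-SVP in the gas phase, and a barrier is counted from the complex of the two partners. The climb comes out as a barrier of 59.2 kcal/mol in electronic energy above the complex of the two partners at B3LYP-D3(BJ)/def2-SVP in the gas phase. As to that height, the blind forecast of 58.0 kcal/mol for the barrier in electronic energy above the complex of the two partners at B3LYP-D3(BJ)/def2-SVP in the gas phase lies 1.2 kcal/mol under the calculated value and counts as a hit. Across the whole step the computation yields a reaction energy in electronic energy between the minima at the two ends of the path at B3LYP-D3(BJ)/def2-SVP in the gas phase that comes to -1.2 kcal/mol.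

How far have the bonds come at the top? A word on the bookkeeping: the bond orders are of Wiberg's kind, in the IAO basis and the charges are IAO charges. Of the two bonds that form, C4-C9 stands at 57% of its change in bond order at the transition state, and H7-H9 stands at 39% of its change in bond order. Of the two that break, C9-H9 stands at 46% of its change in bond order, and C7-H7 stands at 56% of its change in bond order. By this measure, the guess that carbon-carbon bonding would trail the motion of the hydrogens does not hold. The two carbon-carbon bonds of the alkyne unit have a C8-C4 bond order of 2.24 and a C7-C8 bond order of 1.42. Over the ring, the four forming and breaking bonds have made 49% of their change in bond order on average. Regarding the place of the saddle point on the path, the blind forecast that the transition state would be central holds: this is a central transition state.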